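`FC(F)(F)[C:1]([CH:5]=[CH2:6])=[CH2:2].O=C1OCC[C:8]1=[CH2:7]`

The bonds to be made are C6-C7 and C2-C8, in the step `FC(F)(F)[C:1]([CH:5]=[CH2:6])=[CH2:2].O=C1OCC[C:8]1=[CH2:7]>>O=C1OCC[C@:8]12[CH2:2][C:1](C(F)(F)F)=[CH:5][CH2:6][CH2:7]2`. As drawn, from left to right, this step is a Diels-Alder reaction. None of the drawn bonds breaks entirely: C6-C5, C1-C2 and C7-C8 each drop to a single bond, and C5-C1 rises to a double bond. C1 carries the trifluoromethyl group throughout, and C8 belongs to a five-membered ring that also holds the ester group. The new ring consists of six carbons, C1, C2, C8, C7, C6 and C5, so C8 ends up as the atom shared by both rings.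

How high is the barrier of this step? One and the same saddle point has several correct answers to that, so a second question comes with it: what does the number become when the kind of energy changes, and what when the level does?

Unless something else is named, an energy here is an electronic energy at ωB97M-V/def2-TZVP on geometries from B3LYP-D3(BJ)/def2-SVP in the gas phase, and a barrier is counted from the separated molecules. The saddle point, exo in shape, has a 14.8 kcal/mol barrier in electronic energy above the separated molecules at ωB97M-V/def2-TZVP//B3LYP-D3(BJ)/def2-SVP in the gas phase. Going through the kinds of energy in turn starts at the vibrational zero point, with a 16.6 kcal/mol barrier in electronic energy with zero-point energy above the separated molecules at ωB97M-V/def2-TZVP//B3LYP-D3(BJ)/def2-SVP in the gas phase. Next comes a 15.8 kcal/mol barrier in enthalpy above the separated molecules at ωB97M-V/def2-TZVP//B3LYP-D3(BJ)/def2-SVP in the gas phase. The free energy then enters with a 30.0 kcal/mol barrier in free energy (harmonic, 1 atm) above the separated molecules at ωB97M-V/def2-TZVP//B3LYP-D3(BJ)/def2-SVP in the gas phase. The treatment of low modes after Grimme gives each vibration an entropy between that of a harmonic oscillator and that of a free rotor, the closer to the rotor the softer the vibration, while zero-point energy and enthalpy stay harmonic. This treatment leads to a 30.8 kcal/mol barrier in free energy (low modes after Grimme, 1 atm) above the separated molecules at ωB97M-V/def2-TZVP//B3LYP-D3(BJ)/def2-SVP in the gas phase. The last variable among the kinds of energy is the standard state, which for harmonic vibrations gives a 28.1 kcal/mol barrier in free energy (harmonic, 1 M) above the separated molecules at ωB97M-V/def2-TZVP//B3LYP-D3(BJ)/def2-SVP in the gas phase. The low-mode treatment at that standard state gives a 28.9 kcal/mol barrier in free energy (low modes after Grimme, 1 M) above the separated molecules at ωB97M-V/def2-TZVP//B3LYP-D3(BJ)/def2-SVP in the gas phase.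

Keeping the geometries and changing the level is the remaining question. The barrier in electronic energy above the separated molecules in the gas phase, always with the saddle point and the minima on both sides as optimised at B3LYP-D3(BJ)/def2-SVP, comes to 7.5 kcal/mol at B3LYP-D3(BJ)/def2-SVP, 12.0 kcal/mol at B3LYP-D3(BJ)/def2-TZVP, 14.2 kcal/mol at M06-2X/def2-TZVP, 15.6 kcal/mol at ωB97X-D/def2-TZVP and 14.8 kcal/mol at ωB97M-V/def2-TZVP. The basis set alone is the first change: set against B3LYP-D3(BJ)/def2-SVP, B3LYP-D3(BJ)/def2-TZVP//B3LYP-D3(BJ)/def2-SVP raises the barrier, counted from the separated molecules, by 4.5 kcal/mol, both in electronic energy in the gas phase. With the functional replaced as well, set against B3LYP-D3(BJ)/def2-SVP, M06-2X/def2-TZVP//B3LYP-D3(BJ)/def2-SVP raises the barrier, counted from the separated molecules, by 6.7 kcal/mol, both in electronic energy in the gas phase. The last comparison concerns a further functional: set against B3LYP-D3(BJ)/def2-SVP, ωB97X-D/def2-TZVP//B3LYP-D3(BJ)/def2-SVP raises the barrier, counted from the separated molecules, by 8.1 kcal/mol, both in electronic energy in the gas phase.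

The path leads to `O=C1OCC[C@@]12CCC=C(C(F)(F)F)C2`. The reaction shows a -38.5 kcal/mol reaction energy in electronic energy between the minima at the two ends of the path at B3LYP-D3(BJ)/def2-SVP in the gas phase. The same path has a -41.1 kcal/mol reaction energy in electronic energy between the minima at the two ends of the path at ωB97M-V/def2-TZVP//B3LYP-D3(BJ)/def2-SVP in the gas phase.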